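Frontier orbital energies open the reading of `COC/[CH:9]=[N+:7]1\CCC(=O)[N-:3]1.C[N:4]=[CH2:1]>>COC[C@H:9]1[N:7]2CCC(=O)[N:3]2[CH2:1][N:4]1C`, in which partner A is `COC/[CH:9]=[N+:7]1\CCC(=O)[N-:3]1`, which bears N3, N7 and C9, and partner B is `[CH2:1]=[N:4]C`, which bears C1 and N4. The calculation places the HOMO of partner A at -6.1 eV at B3LYP-D3(BJ)/def2-SVP and the LUMO of partner A at -1.8 eV at B3LYP-D3(BJ)/def2-SVP. Partner B has the HOMO of partner B at -6.9 eV at B3LYP-D3(BJ)/def2-SVP and the LUMO of partner B at -0.3 eV at B3LYP-D3(BJ)/def2-SVP. Which pairing of a filled orbital with an empty one lies closer in energy? Of the two pairings, the gap from the HOMO of partner B to the LUMO of partner A at B3LYP-D3(BJ)/def2-SVP, 5.1 eV, is smaller than the gap from the HOMO of partner A to the LUMO of partner B at B3LYP-D3(BJ)/def2-SVP, 5.8 eV.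

The step drawn here, read from left to right, is a 1,3-dipolar cycloaddition of an azomethine imine to an imine.

In partner A, C9 carries the methoxymethyl group and is double-bonded to N7, which bears the formal positive charge. N3, bonded to N7 and to the carbonyl carbon, bears the formal negative charge. In partner B, C1 is a methylene end and N4 bears the methyl group. Partner A holds a five-membered ring, and the product holds two five-membered rings that share a bond. C9-N4 and N3-C1 are the two bonds that form, while C9-N7 and N4-C1 each drop to a single bond. How long are the new bonds at the transition state, and how far has each come?

The endo transition state, with a single imaginary frequency of 381i cm-1, has C9-N4 at 1.96 Å and N3-C1 at 2.16 Å at the transition state. Next to these stand a C9-N4 distance of 1.47 Å at the product end of the path and an N3-C1 distance of 1.46 Å. Bond orders are Wiberg bond orders in the IAO basis, at B3LYP-D3(BJ)/def2-SVP. The structure at the saddle point carries a bond order of 0.45 for C9-N4 at the transition state and a bond order of 0.34 for N3-C1. The two bonds drawn double in the reactants carry a bond order of 1.34 for C9-N7 and a bond order of 1.55 for N4-C1. In terms of progress, C9-N4 has covered 44% of the way to its product bond order, and N3-C1 has covered 33% of the way to its product bond order. Along the reaction coordinate, the saddle point is early, and the path runs in one stage.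

What does it cost to bend each partner into this shape, and what is returned? The setting, unless another is named: electronic energy, PBE0-D3(BJ)/def2-TZVP//B3LYP-D3(BJ)/def2-SVP, the gas phase, with a barrier measured from the complex of the two partners. For the bending, the electronic distortion energy of partner A at B3LYP-D3(BJ)/def2-SVP in the gas phase, 16.0 kcal/mol, is larger than that of partner B, 5.6 kcal/mol. Against this cost stands an electronic interaction energy of -18.0 kcal/mol between the two distorted partners at the transition state at B3LYP-D3(BJ)/def2-SVP in the gas phase. How high is the step, and where does it end? The calculation arrives at a barrier of 11.1 kcal/mol in electronic energy above the complex of the two partners at PBE0-D3(BJ)/def2-TZVP//B3LYP-D3(BJ)/def2-SVP in the gas phase. The step closes with a reaction energy of -26.1 kcal/mol in electronic energy between the minima at the two ends of the path at PBE0-D3(BJ)/def2-TZVP//B3LYP-D3(BJ)/def2-SVP in the gas phase.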